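What changes between the atoms of this pyrone and this alkene, and how high is the barrier of the step?

Start with the groups on and next to the reacting atoms in the drawing: `O=c1o[cH:6][cH:2][cH:7][cH:1]1.CC(=O)/[CH:4]=[CH:8]/C(F)(F)F>>CC(=O)[C@H:4]1[C@H:6]2OC(=O)[C@H:1]([CH:7]=[CH:2]2)[C@@H:8]1C(F)(F)F`. As drawn, from left to right, this step is a Diels-Alder reaction of a 2-pyrone with an alkene.

The pyrone ring holds six atoms: a ring oxygen, a carbonyl carbon and four carbons that each bear one hydrogen, in the order C6, C2, C7, C1. C6 is bonded to the ring oxygen, and C1 is bonded to the carbonyl carbon. C2 and C7 lie between these two atoms. Written with localised bonds, the ring has C1-C7 and C2-C6 as double bonds, with C7-C2 as the single bond that joins them. The alkene has C8-C4 as its double bond. C4 bears an acetyl group and one hydrogen, and C8 bears a trifluoromethyl group and one hydrogen.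

Two bonds form: C1-C8 and C6-C4. C8-C4 drops to a single bond, and C1-C7 and C2-C6 each drop to a single bond as well. C7-C2 rises to a double bond.

The product has a new six-membered carbocycle, bridged by the carbonyl carbon and the former ring oxygen. C1 bears the carbonyl carbon at one end of that bridge, and C6 bears the oxygen at the other. C4 carries the acetyl group and C8 the trifluoromethyl group.

Both barriers count from the separated molecules, at B3LYP-D3(BJ)/def2-SVP in the gas phase, with geometries and harmonic frequencies of that level; in this class two molecules meet at the saddle point. A barrier with zero-point energy is the electronic barrier plus the change in the energy that vibrations retain at absolute zero. This step has an electronic barrier of 11.7 kcal/mol; with zero-point energy it stands at 13.3 kcal/mol: a correction of +1.6 kcal/mol. The class is counted over 180 steps: their median correction is +1.5 kcal/mol, and four in five of them fall between +1.3 kcal/mol and +1.7 kcal/mol; the step told here lies inside that range. The rule to carry over: electronic barrier plus 1.5 kcal/mol gives the barrier with zero-point energy, within 0.2 kcal/mol for at least four in five counted steps. This step's own sum, 13.2 kcal/mol, misses the computed 13.3 kcal/mol by 0.1 kcal/mol: inside the margin.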